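Read as drawn, the reactant `CC(C)/[CH:9]=[CH:4]\[O:6][CH2:1]/[CH:5]=[CH:7]/C` is an ether in which O6 links two unsaturated fragments. On one side O6 is bonded to the alkene carbon C4, whose partner C9 carries an isopropyl group. On the other side O6 is bonded to the methylene carbon C1, which is followed by the alkene pair C5 and C7, and C7 carries a methyl group. In the product `CC(C)[C@H:9]([C@H:7](C)[CH:5]=[CH2:1])[CH:4]=[O:6]` the two alkyl-bearing carbons are joined to each other, C4 and O6 make up an aldehyde group, and C1 is a terminal methylene carbon. The bookkeeping is then fixed by the drawings. C9-C7 forms and O6-C1 breaks. C4-O6 rises to a double bond, as does C1-C5, while C9-C4 drops to a single bond, as does C5-C7. The six reacting atoms form a ring at the transition state, and the path examined is the one with the chair shape.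

What could be anticipated from the structures alone was set down by a forecaster before any number was available. The forecaster reasoned that the alkyl groups on the two bonding carbons would stabilise the character developing at these termini, so that the barrier should lie slightly under that of an unsubstituted analogue. The forecaster argued that the carbon-oxygen bond would be weak and that the oxygen lone pair would assist its departure. It reasoned further that the alkyl groups on both termini would make the forming carbon-carbon bond long and slow to develop, so cleavage was expected to change ahead of bond formation. The forecaster thought that the gain of a strong carbonyl group would make the reaction exothermic, and it concluded that the transition state should be early. With one transition state and no intermediate, the path was expected to run in one stage.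

Two conventions are needed for what comes next. On energies, unless something else is named, an energy here is an electronic energy at B3LYP-D3(BJ)/def2-SVP in the gas phase, and a barrier is counted from the minimum at the reactant end of the path. On bonding, by bond order is meant the Wiberg bond order in the IAO basis, by charge the IAO charge.

The place to begin is the reactant end of the stretch, where the matter of interest is the separation of the two alkyl-bearing carbons and the state of the ether bond: at 2% of the stretch of the path in which the bonds change the electronic energy at B3LYP-D3(BJ)/def2-SVP in the gas phase is 12.5 kcal/mol above the minimum at the reactant end of the path, with C9-C7 at 2.77 Å (bond order 0.04), O6-C1 at 1.50 Å (0.86). The top of the profile is the next thing to locate. The calculation gives a barrier in electronic energy above the minimum at the reactant end of the path at B3LYP-D3(BJ)/def2-SVP in the gas phase that comes to 27.4 kcal/mol, and a single-point evaluation on the same geometry yields a barrier in electronic energy above the minimum at the reactant end of the path at ωB97M-V/def2-TZVP//B3LYP-D3(BJ)/def2-SVP in the gas phase that comes to 33.5 kcal/mol. Regarding the height, the blind forecast of 28.0 kcal/mol for the barrier in electronic energy above the minimum at the reactant end of the path at B3LYP-D3(BJ)/def2-SVP in the gas phase was 0.6 kcal/mol too high, which counts as a hit. As to where the saddle point stands, the blind forecast that the transition state would be early does not hold: judged by how far the bond changes have come, the transition state is central.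

The remaining questions concern the relation of the two bonds that are made and broken. The forecast that O6-C1 would change before C9-C7 along the path holds: along the path O6-C1 changes before C9-C7. On the form of the path as a whole, the forecast that the path would run in one stage holds: along the path the bonds change in one stage.

It remains to look at the product end, where the same two distances can be inspected again alongside the energy: at 99% of the stretch of the path in which the bonds change the electronic energy at B3LYP-D3(BJ)/def2-SVP in the gas phase is 1.7 kcal/mol above the minimum at the reactant end of the path, with C9-C7 at 1.70 Å (bond order 0.87), O6-C1 at 2.52 Å (0.03).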